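`C/[C:8](O)=[C:6](\N)C[CH:4]=[O:2]`

What has to happen to the bonds C6-C4, C8-O2, C8-C6 and C4-O2 in `C/[C:8](O)=[C:6](\N)C[CH:4]=[O:2]>>C[C@@:8]1(O)[O:2][C@@H:4]2C[C@@:6]21N`? A carbon-carbon bond forms, a carbon-oxygen bond forms, a carbon-carbon double bond becomes a single bond and a carbon-oxygen double bond becomes a single bond: this pattern the step shares with the other members of its class, steps that start from one molecule, all from a public data set, all recomputed at one level. In the steps of one class the same bonds change and the same ones share an atom; the members have at most 9 non-hydrogen atoms. The reactant is an open chain of five carbons: a methyl group on C8, the C8-C6 double bond, a methylene group, and the aldehyde carbon C4 with its double bond to O2. C8 also bears a hydroxyl group and C6 an amino group; as drawn, the methyl and amino groups stand cis across the double bond. The drawing of the reactant joins neither C6 to C4 nor C8 to O2, and these are the two bonds that form: C6-C4 closes across the methylene group, and C8-O2 joins the aldehyde oxygen to the carbon with the hydroxyl group. C8-C6 drops to a single bond, and C4-O2 drops to a single bond. At the saddle point the reacting atoms C8, C6, C4 and O2 form a ring of four atoms. The product is a bicyclic molecule: a three-membered ring of C6, C4 and the methylene carbon shares the C6-C4 bond with a four-membered ring that holds O2. C8 now bears the methyl group, the hydroxyl group, O2 and C6, and all of C8, C6 and C4 are drawn as stereocentres. B3LYP-D3(BJ)/def2-SVP, gas phase, for energies, geometries and harmonic frequencies alike; in this class one molecule passes through the saddle point, and both barriers count from the minimum at the reactant end of the path. To the electronic barrier is added the change in zero-point energy, the energy that a molecule's vibrations keep even at absolute zero. For this step the calculation gives 63.0 kcal/mol in electronic energy and 61.7 kcal/mol with zero-point energy: its correction is -1.3 kcal/mol. The class is counted over 107 steps: their median correction is -1.6 kcal/mol, and four in five of them fall between -2.5 kcal/mol and -1.0 kcal/mol; the step told here lies inside that range. Taking 1.6 kcal/mol off the electronic barrier of each of these steps gave the one with zero-point energy to within 0.9 kcal/mol in at least four cases in five: the margin to keep. Applied here the rule yields 61.4 kcal/mol, the calculation 61.7 kcal/mol; that leaves 0.3 kcal/mol, which is inside the margin.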